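Start at the reactant end of the path, where no bond has started to change: `[BH3-:6][NH3+:8].COC[C:5](C(OC)OC)=[O:1]>>[BH2:6][NH2:8].COC[C@H:5](C(OC)OC)[OH:1]`. The step drawn here, read from left to right, is a transfer of two hydrogens from an amine borane to a carbonyl group.

A synthetic chemist reads this off the drawing in a few moves. One molecule on the left is `[BH3-:6][NH3+:8]`, ammonia borane. Boron B6 and nitrogen N8 are joined by one bond. B6 carries three hydrogens and a formal negative charge, and N8 carries three hydrogens and a formal positive charge. Of those six hydrogens, two move, and are named here for the atoms they start on: H6 on B6 and H8 on N8. The other four stay on their atoms.

The other molecule is `COC[C:5](C(OC)OC)=[O:1]`, a ketone. C5 is its carbonyl carbon and O1 its oxygen. C5 bears no hydrogen, and its two carbon neighbours differ. On one side sits a methoxymethyl group, a methylene carrying one methoxy group. On the other sits a dimethoxymethyl group, a single carbon carrying two methoxy groups, which makes it an acetal carbon. Both neighbours of C5 therefore carry oxygen, with three methoxy groups in all, and none of these groups stands directly on C5 or O1.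

Now follow the two named hydrogens across. H6 moves from boron to carbon: B6-H6 breaks and H6-C5 forms. H8 moves from nitrogen to oxygen: H8-N8 breaks and H8-O1 forms. That makes two bonds formed and two broken, all in the same step. C5-O1 drops to a single bond.

On the right, the ketone has become the alcohol `COC[C@H:5](C(OC)OC)[OH:1]`. C5 now holds four different groups: the former H6, the hydroxyl group of O1 and the former H8, the methoxymethyl group and the dimethoxymethyl group. It is drawn as one of its two mirror forms. The amine borane has become `[BH2:6][NH2:8]`, with two hydrogens on B6 and two on N8. B6 and N8 are still joined, and the drawing puts no formal charge on either of them. The carbon chain of the ketone and all three methoxy groups come through as they stood on the left.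

Energies are electronic, at B3LYP-D3(BJ)/def2-SVP in the gas phase, counted from the complex of the two partners; how far a bond has come means the share made of its change in Wiberg bond order between the path's two ends. 11.5 kcal/mol is the barrier, -19.3 kcal/mol the reaction energy. The saddle point has H8-O1 at 1.41 Å (bond order 0.26), H6-C5 at 1.41 Å (bond order 0.40), H8-N8 at 1.12 Å (bond order 0.63) and B6-H6 at 1.36 Å (bond order 0.53). 38%: so far, on the mean, the four forming and breaking bonds have come at the saddle point; over 235 steps of the class, computed alike, the median is 38%, and the middle eight tenths run from 34% to 40%: this step lies inside that span. Cut in two at their median reaction energy, -17.5 kcal/mol, these steps part so: the more downhill half has its saddle points at a median of 36%, the other half at 39%: in this class the bonds have come less far at the saddle points of the more downhill steps; this step is of the more downhill half. Beside two other classes computed alike, from the most downhill on, each with its median reaction energy and the median of how far the bonds have come at its saddle points: a 1,3-dipolar cycloaddition of a nitrile imine to an imine, 42 steps: -52.4 kcal/mol, 21%; this step's class, 235 steps: -17.5 kcal/mol, 38%; a loss of dihydrogen from a cyclohexa-1,4-diene to an arene, 113 steps: -2.4 kcal/mol, 48%. Eight of ten or more of the steps of this step's class keep within 4 points of its median; allow for as much on a next step of the class; less far the more downhill that next step is.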